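In `C[NH:4][NH:8][CH:2](N)[CH:3](N)N>>C/[N:4]=[NH+:8]/[CH-:2]N.N[CH2:3]N`, amino groups sit on both reacting carbons, one on C2 and two on C3, and a methyl group sits on N4, the nitrogen that carries the reacting hydrogen H4. What changes in this step is this: a carbon-hydrogen bond forms, a carbon-carbon bond breaks, a hydrogen-nitrogen bond breaks and a nitrogen-nitrogen single bond becomes a double bond; the class of this step holds steps that start from one molecule, taken from a public data set and computed anew, that share one pattern of such changes with it. In the steps of one class the same bonds change and the same ones share an atom; the members have at most 10 non-hydrogen atoms.

The reactant is an open chain built on a hydrazine unit. N4 bears the methyl group, H4 and N8, and N8 bears one hydrogen of its own and is bonded to C2. C2 bears one hydrogen and its amino group, and its fourth bond goes to C3. C3 bears one hydrogen and its two amino groups. Between H4 and C3 the chain runs through N4, N8 and C2. Two bonds break in this step, C2-C3 and N4-H4, and one forms, C3-H4. The chain is cut at C2-C3 into two products. One of them, `N[CH2:3]N`, has its new bond at C3, which now bears the former H4 as well as its own hydrogen and the two amino groups. The other, `C/[N:4]=[NH+:8]/[CH-:2]N`, has a new double bond from N4 to N8: N4 now bears the methyl group and that double bond, N8 bears one hydrogen and a formal positive charge, and C2 bears one hydrogen, the amino group and a formal negative charge.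

In this class one molecule passes through the saddle point; level, geometries and harmonic frequencies: B3LYP-D3(BJ)/def2-SVP; an ideal gas, 298.15 K, 1 atm; barriers count from the minimum at the reactant end of the path. To reach a free energy of activation the electronic barrier is corrected for zero-point energy, for thermal enthalpy and, through minus the temperature times its change, for entropy. This step's barrier goes from 55.6 kcal/mol in electronic energy to 51.0 kcal/mol in free energy: by -4.6 kcal/mol. Counted over 51 of the class's steps, the correction has a median of -5.5 kcal/mol; the middle four fifths reach from -6.5 kcal/mol to -4.6 kcal/mol; the step told here lies at the upper end of that range. On a further step of the class take 5.5 kcal/mol off the electronic barrier and keep a margin of 1.0 kcal/mol: that held in at least four of five counted steps. Tried on this step: 55.6 kcal/mol with 5.5 kcal/mol taken off comes to 50.1 kcal/mol; the calculation gives 51.0 kcal/mol: 0.9 kcal/mol off, inside the margin. On the same geometries the more reliable ωB97M-V/def2-TZVP gives this step an electronic barrier of 64.6 kcal/mol.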